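`CC(=O)[C:6]#[N+:5][S-:1].C/[N:9]=[CH:3]/CC(F)F`

Two bonds have to be made, C6-C3 and S1-N9, in the step `CC(=O)[C:6]#[N+:5][S-:1].C/[N:9]=[CH:3]/CC(F)F>>CC(=O)[C:6]1=[N:5][S:1][N:9](C)[C@H:3]1CC(F)F`. In the left-hand molecule, C6 is bonded to N5 and N5 to S1. C6 also bears an acetyl group, N5 carries the formal positive charge, and S1 carries the formal negative one. In its partner, C3 and N9 are joined by a double bond, N9 bears a methyl group, and C3 bears a difluoroethyl group.

What becomes of the bonds already there? C3-N9 drops to a single bond. C6-N5 is drawn triple on the left and double on the right. The product carries a five-membered ring. Going round it, one meets C6, N5, S1, N9 and C3.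

What kind of step is this? The step drawn here, read from left to right, is a 1,3-dipolar cycloaddition of a nitrile sulfide to an imine. This way round is computed here as a rival to the other one; whether partners of these two kinds take it in an experiment is not said here.

How high is the saddle point between these two ends? A height needs a convention, and one holds for everything that comes next: barriers are counted from the separated molecules; unless something else is named they are given in electronic energy, in the gas phase, at ωB97M-V/def2-TZVP//B3LYP-D3(BJ)/def2-SVP. The calculation assigns this saddle point a barrier of 12.2 kcal/mol in electronic energy above the separated molecules at ωB97M-V/def2-TZVP//B3LYP-D3(BJ)/def2-SVP in the gas phase.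

Is that height tied to the method chosen for the energy? The geometries can stay as they are while the energy is evaluated anew, and this gives five values for one saddle point. On the geometries optimised at B3LYP-D3(BJ)/def2-SVP, the saddle point's and those of the minima on both sides, the barrier in electronic energy above the separated molecules in the gas phase comes to 5.4 kcal/mol at B3LYP-D3(BJ)/def2-SVP, 6.1 kcal/mol at B3LYP-D3(BJ)/6-31G(d), 10.7 kcal/mol at B3LYP-D3(BJ)/def2-TZVP, 11.3 kcal/mol at M06-2X/6-311+G(d,p) and 12.2 kcal/mol at ωB97M-V/def2-TZVP.

How does each value stand against the level that produced the geometries? That level now serves as the reference. Going from B3LYP-D3(BJ)/def2-SVP to B3LYP-D3(BJ)/6-31G(d)//B3LYP-D3(BJ)/def2-SVP, in electronic energy in the gas phase, moves the barrier, counted from the separated molecules, by 0.7 kcal/mol, which counts as about the same. Next in line, going from B3LYP-D3(BJ)/def2-SVP to B3LYP-D3(BJ)/def2-TZVP//B3LYP-D3(BJ)/def2-SVP, in electronic energy in the gas phase, raises the barrier, counted from the separated molecules, by 5.3 kcal/mol. The remaining comparison on this sheet of levels is a change of functional and basis at once: going from B3LYP-D3(BJ)/def2-SVP to M06-2X/6-311+G(d,p)//B3LYP-D3(BJ)/def2-SVP, in electronic energy in the gas phase, raises the barrier, counted from the separated molecules, by 5.9 kcal/mol.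

What happens to the same saddle point once a continuum surrounds the molecules? Going from the gas phase to a conductor-like polarizable continuum model of acetonitrile at B3LYP-D3(BJ)/def2-SVP, in electronic energy, raises the barrier, counted from the separated molecules, by 3.0 kcal/mol. Beside that, going from the gas phase to the SMD (solvation model based on density) continuum model of acetonitrile at B3LYP-D3(BJ)/def2-SVP, in electronic energy, raises the barrier, counted from the separated molecules, by 3.8 kcal/mol. A further medium enters with the next pair of models. Going from the gas phase to a conductor-like polarizable continuum model of toluene at B3LYP-D3(BJ)/def2-SVP, in electronic energy, raises the barrier, counted from the separated molecules, by 1.6 kcal/mol. Beside that, going from the gas phase to the SMD (solvation model based on density) continuum model of toluene at B3LYP-D3(BJ)/def2-SVP, in electronic energy, raises the barrier, counted from the separated molecules, by 2.9 kcal/mol.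

Where does the step lead, once the ring stands?

The step has a reaction energy in electronic energy between the minima at the two ends of the path at B3LYP-D3(BJ)/def2-SVP in the gas phase that comes to -25.3 kcal/mol.

The same path has a reaction energy in electronic energy between the minima at the two ends of the path at ωB97M-V/def2-TZVP//B3LYP-D3(BJ)/def2-SVP in the gas phase that comes to -37.7 kcal/mol.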